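In `c1coc([C:4]2=[CH:6][C@@H:9]3O[C@H:1]2[CH:5]=[CH:3]3)n1>>o1[cH:1][cH:5][cH:3][cH:9]1.c1coc([C:4]#[CH:6])n1`, the one substituent of the bicyclic reactant, an oxazole ring joined through the carbon that lies between its oxygen and its nitrogen, sits on C4; C6, the other end of the C6-C4 double bond, bears a hydrogen, and C1, C9, C5 and C3 each bear one hydrogen as well. As drawn, from left to right, this step is a retro-Diels-Alder loss of an alkyne from a 7-oxanorbornadiene to a furan.

C1 and C9 are the bridgeheads of the reactant. Three links join them: the bridging oxygen, the two-carbon unit of C4 and C6, and the two-carbon unit of C5 and C3. C1 is bonded to C4 and C5, and C9 is bonded to C6 and C3. The two alkene units differ as drawn, since the oxazole ring stands on one of them and the other carries only hydrogens. The two bonds that break are C1-C4 and C9-C6. The first of these ties a bridgehead to the carbon that carries the oxazole ring, and the second ties the other bridgehead to the carbon that carries hydrogen. The oxazole ring has no bond among those that change, and the bridging oxygen keeps its bonds to C1 and C9. Both bridgeheads are drawn with a defined configuration, and neither is a stereocentre in the products. The oxygen, C1, C5, C3 and C9 make up the new furan ring, where C1-C5 rises to a double bond, C3-C9 rises to a double bond and C5-C3 drops to a single bond. In the second product C6-C4 rises to a triple bond, with the oxazole ring on C4 and a hydrogen on C6.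

Electronic energies in the gas phase, barriers from the reactant at its lowest located minimum; both levels on geometries from B3LYP-D3(BJ)/def2-SVP. 36.0 kcal/mol at B3LYP/def2-SVP, 35.8 kcal/mol at B3LYP-D3(BJ)/def2-SVP: this step's barrier moves by -0.2 kcal/mol between the two. That move has a median of -0.1 kcal/mol in its class (153 steps computed alike) and runs from -0.5 kcal/mol to +0.7 kcal/mol in eight of ten: this step lies inside that span. The class's median move, -0.1 kcal/mol, is small: what counts on a next step of this class computed alike is the allowance: the barrier at B3LYP/def2-SVP with the median added came within 0.8 kcal/mol of the barrier at B3LYP-D3(BJ)/def2-SVP in eight of ten or more of these steps. For this step too the sum came within the allowance: 35.9 kcal/mol, 0.1 kcal/mol from its barrier at B3LYP-D3(BJ)/def2-SVP.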